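`O=[N+]([O-])c1cccc(S[C:5]([O:8][CH2:4][CH:6]=[CH2:3])=[S:2])c1`

S2-C3 and O8-C4 are the bonds to watch here, one to be made and one to be broken: find their atoms in `O=[N+]([O-])c1cccc(S[C:5]([O:8][CH2:4][CH:6]=[CH2:3])=[S:2])c1>>O=[N+]([O-])c1cccc(S[C:5](=[O:8])[S:2][CH2:3][CH:6]=[CH2:4])c1`. The step drawn here, read from left to right, is a [3,3] rearrangement of an O-allylic thiono compound to the S-allylic thiolo compound, drawn as one step.

Which is which? O8-C4 is the bond that breaks: on the left, O8 links C5 to the allyl chain, whose methylene carbon C4 is joined to C6, and C6 is doubly bonded to the methylene end C3. S2 stands on the left as a thione sulfur, doubly bonded to C5 and with no other partner, and S2-C3 forms at the other end of the chain. What becomes of the bonds in between? C5-O8 rises to a double bond and S2-C5 drops to a single bond, giving a carbonyl carbon at C5 in the product. Along the chain, C6-C3 drops to a single bond and C4-C6 rises to a double bond. In the product, C4 is the methylene end and C3 is the methylene carbon attached to sulfur. What else sits at the reacting atoms? C5 carries one further substituent, a second sulfur, and that sulfur bears a benzene ring with a nitro group meta to it. C6 carries a single hydrogen. How do the atoms lie at the saddle point? S2, C5, O8, C4, C6 and C3 form a ring of six atoms there, in a chair.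

The barriers told here are electronic energies, all at B3LYP-D3(BJ)/def2-SVP; every barrier is taken from the reactant at its lowest located minimum; the structures are the gas-phase ones throughout, and a solvent model is laid on them in single-point calculations. This step has a barrier of 24.1 kcal/mol in the gas phase and one of 21.8 kcal/mol in a conductor-like polarizable continuum model of acetonitrile: the change of medium shifts the barrier by -2.3 kcal/mol. Among the steps counted for the class, 367 in all, the median shift of the barrier is -1.6 kcal/mol; eight of ten lie between -2.5 kcal/mol and -0.5 kcal/mol; this step belongs to those counted and lies within that span. When a further step of the class is taken up, the estimate of the barrier in the conductor-like model of acetonitrile is the value in the gas phase less 1.6 kcal/mol; the margin that goes with the estimate is 1.1 kcal/mol (so far does the span reach from its median); the margin speaks of the shift alone and leaves open whether the continuum model is right; with 1.1 kcal/mol of margin on 1.6 kcal/mol, eight cases of ten share the sign of the shift, while its size runs from -2.5 kcal/mol to -0.5 kcal/mol. Taking this step as the case, 24.1 kcal/mol less 1.6 kcal/mol is 22.5 kcal/mol; the calculation in the conductor-like model of acetonitrile gives 21.8 kcal/mol; the two lie 0.7 kcal/mol apart, inside the margin; the barrier in the gas phase, left as it is, lies 2.3 kcal/mol from the value computed in the conductor-like model of acetonitrile.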